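Notes to self on the fluoro and acetyl pair. The drawn reaction of the fluoro member is `F[C:3]([CH:7]=[CH2:1])=[CH2:9].Clc1ccccc1[CH:4]=[O:2]>>F[C:3]1=[CH:7][CH2:1][C@@H:4](c2ccccc2Cl)[O:2][CH2:9]1`, and the acetyl member swaps in the diene `[CH2:1]=[CH:7][C:3](=[CH2:9])C(C)=O` with the same aldehyde `[O:2]=[CH:4]c1ccccc1Cl`. The varied group sits on C3, an inner carbon of the diene. C3 gets neither new bond itself, but it is bonded directly to C9, one of the atoms that does. The aldehyde carbon C4 carries the chlorinated aryl ring, and O2 is the carbonyl oxygen. Two bonds form: C1-C4 joins one end of the diene to the aldehyde carbon, and C9-O2 joins the other end to the oxygen. That closes a six-membered ring with O2 in it and the varied group on C3.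

From these structures the forecaster reasoned that the acetyl group would make C9 the electrophilic end of an enone. It expected the oxygen lone pair to push electron density toward C3, where acetyl would hold it, while the aldehyde carbon would take on cationic character. The forecaster thought the polarizations of diene and aldehyde would be matched. In the forecaster's view fluorine would do the opposite and make C9 nucleophilic, with C9-O2 forming against the diene's natural polarization. The forecaster concluded that the acetyl member would have the lower barrier, and it guessed a size for the gap.

The level is ωB97M-V/def2-TZVP//B3LYP-D3(BJ)/def2-SVP in the gas phase, the energies are given in electronic energy and a barrier is counted from the separated molecules, unless something else is named. The blind forecast that the acetyl member would have the lower barrier holds: the barrier in electronic energy above the separated molecules at ωB97M-V/def2-TZVP//B3LYP-D3(BJ)/def2-SVP in the gas phase for the acetyl member, 19.7 kcal/mol, is lower than that for the fluoro member, 28.8 kcal/mol. On the size of the gap, the blind forecast of 3.0 kcal/mol for the gap by which the acetyl member would lie below the other, both barriers taken in electronic energy above the separated molecules at ωB97M-V/def2-TZVP//B3LYP-D3(BJ)/def2-SVP in the gas phase, came out 6.1 kcal/mol too small. Going from the fluoro member to the acetyl member, the barrier in electronic energy above the separated molecules at ωB97M-V/def2-TZVP//B3LYP-D3(BJ)/def2-SVP in the gas phase of the acetyl member lies 9.1 kcal/mol below that of the fluoro member.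

Now each transition state, with the reacting atoms in a ring of six atoms, exo. C9 stands right beside the carbon that carries the varied group. The bond to look at next is C9-O2. In the optimised structures, C9-O2 at the transition state of the acetyl member, 1.89 Å, is shorter than that bond at the transition state of the fluoro member, 1.94 Å. Then C1-C4, at the other end of the diene, where the calculation finds that C1-C4 at the transition state of the fluoro member, 2.12 Å, is shorter than that bond at the transition state of the acetyl member, 2.18 Å. Bond orders are Wiberg bond orders in the IAO basis, at B3LYP-D3(BJ)/def2-SVP. At the transition state of the fluoro member, C1-C4 and C9-O2 are about equally far along. Across the pair, the two members are about the same in the share of its change in bond order that C1-C4 has made and the share of its change in bond order that C9-O2 has made, all at the transition state. On the path as a whole, the transition state is central in both members. As for where the step ends, the reaction energy in electronic energy between the separate, relaxed molecules of the two sides at ωB97M-V/def2-TZVP//B3LYP-D3(BJ)/def2-SVP in the gas phase for the fluoro member, -25.1 kcal/mol, is higher than that for the acetyl member, -31.9 kcal/mol. The calculation also has a second pair of barriers: the barrier in electronic energy above the separated molecules at B3LYP-D3(BJ)/def2-SVP in the gas phase for the acetyl member, 14.2 kcal/mol, is lower than that for the fluoro member, 23.0 kcal/mol.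

Does the C1-C4 distance go along with the barrier in this pair?

In this pair the lower barrier in electronic energy above the separated molecules at ωB97M-V/def2-TZVP//B3LYP-D3(BJ)/def2-SVP in the gas phase goes with the longer C1-C4 distance at the transition state.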